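The question is which bonds change in `O=[C:1]1[O:7][CH2:2][CH:3]=[CH:6][C@@H:4]1c1ccoc1>>O=[C:1]=[O:7].c1cc(/[CH:4]=[CH:6]/[CH:3]=[CH2:2])co1` and how high the barrier of this step is. The step drawn here, read from left to right, is a retro-hetero-Diels-Alder loss of carbon dioxide from a 3,6-dihydro-2-pyranone to a diene. Two bonds have to break, C4-C1 and C2-O7, and no pair of atoms unbonded in the reactant becomes bonded. Three double bonds have to be made: C4-C6 rises to a double bond, C3-C2 rises to a double bond, and O7-C1 rises to a double bond. C6-C3 drops to a single bond.

The reactant is a six-membered ring of five carbons and one oxygen. C1 is the carbonyl carbon of a cyclic ester: it carries an unlabelled oxygen by a double bond and is joined in the ring to O7 and to C4. O7 is the ring oxygen, and its other neighbour is C2, a methylene carbon. C2 is joined to C3. C3 and C6 share the one double bond of the ring, and each of them bears one hydrogen. C6 is joined to C4, the one stereocentre of the reactant. C4 bears one hydrogen and a furan ring, bound through a carbon that is separated from the furan oxygen by one further carbon. The furan ring carries no other group, and none of its bonds is among those that change.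

The step gives two molecules. C1 now bears two carbon-oxygen double bonds, one to O7 and one to the unlabelled oxygen, and this unit is carbon dioxide. The six-membered ring is gone, and C4, C6, C3 and C2 make up an open chain with two double bonds and a methylene end at C2. The new double bond at C4 is drawn trans, and C4, bearing the furan ring and one hydrogen, is no longer a stereocentre.

In this class one molecule passes through the saddle point; level, geometries and harmonic frequencies: B3LYP-D3(BJ)/def2-SVP; an ideal gas, 298.15 K, 1 atm; barriers count from the reactant at its lowest located minimum. A Gibbs free energy of activation adds to the electronic barrier the changes in zero-point energy, thermal enthalpy and, times minus the temperature, entropy. This reaction's barrier: 38.5 kcal/mol in electronic energy, 35.6 kcal/mol in free energy; the correction is -2.9 kcal/mol. By itself the entropy term is -0.4 kcal/mol: on one molecule's way to the saddle point, translation and nearly all rotation stay as they were. Over 491 counted reactions of the class: a median of -2.2 kcal/mol, -2.9 kcal/mol to -1.4 kcal/mol for four in five; here it lies at the lower end of that range. For a further reaction of the class: its electronic barrier less 2.2 kcal/mol, margin 0.8 kcal/mol: enough in at least four of five counted reactions. Here: 38.5 kcal/mol less 2.2 kcal/mol leaves 36.3 kcal/mol, against 35.6 kcal/mol computed: 0.7 kcal/mol apart, inside the margin.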